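`C[C:9](C)=[O+:1][O-:8].COCC[OH:7]`

Watch C9-O7, O8-H7 and O7-H7 in this drawing: `C[C:9](C)=[O+:1][O-:8].COCC[OH:7]>>COCC[O:7][C:9](C)(C)[O:1][OH:8]`. As drawn, from left to right, this step is an addition of the O-H bond of a single water or alcohol molecule across a carbonyl oxide, computed in the gas phase. What do you have on the left? You have two separate molecules. The first is the carbonyl oxide `C[C:9](C)=[O+:1][O-:8]`, a chain of C9, O1 and O8, drawn with a positive charge on O1 and a negative charge on O8. Two methyl groups sit on C9, the carbon at the end of that chain. The second is the alcohol `COCC[OH:7]`, where O7 bears H7 and a two-carbon chain that ends in a methoxy group. And on the right? You have one molecule, the hydroperoxide `COCC[O:7][C:9](C)(C)[O:1][OH:8]`. Which bonds are new there? C9-O7 forms, joining the alcohol's oxygen to the carbon of the carbonyl oxide. O8-H7 forms as well, placing the alcohol's hydrogen on the terminal oxygen. What is gone? O7-H7 breaks, and O7 becomes an ether oxygen between the two-carbon chain and C9. C9-O1 drops to a single bond, and the drawing on the right has no formal charge on O1 or O8. How many neighbours does C9 have? It has three on the left and four on the right. Throughout this class two molecules become one; the two reaction energies told here are taken between the separate, relaxed molecules of the two sides, as the product side's energy less the reactant side's; the level is B3LYP-D3(BJ)/def2-SVP in the gas phase, for geometries and harmonic frequencies too. A correction of +3.5 kcal/mol leads from this step's reaction energy of -47.5 kcal/mol in electronic energy to -44.0 kcal/mol with zero-point energy. The correction is a change in zero-point energy, the energy that every vibration keeps even at absolute zero: two molecules end as one, so free motion has turned into further vibrations, and the product side holds more zero-point energy. Class aside, over 22,029 computed steps in which two molecules become one, none larger than 28 non-hydrogen atoms, the corrections have their median at +4.5 kcal/mol; +3.4 kcal/mol to +5.6 kcal/mol holds four in five; a step of an unknown class can go by this: add 4.5 kcal/mol to its electronic reaction energy, give or take 1.1 kcal/mol. That margin comes from the classes counted, most of them cycloadditions, and holds less often outside them. For the 95 steps counted in this class alone the correction has a median of +3.7 kcal/mol and spans +2.9 kcal/mol to +4.9 kcal/mol in four cases of five; the step told here stands inside that range. For a further step of the class: add 3.7 kcal/mol to its electronic reaction energy to obtain the one with zero-point energy; margin 1.2 kcal/mol, that range's farthest reach from its median; both margins are on the correction between the two kinds of energy, neither on the level's own error. On this step, by the count of molecules alone, -47.5 kcal/mol plus 4.5 kcal/mol gives -43.0 kcal/mol, 1.0 kcal/mol from the computed -44.0 kcal/mol: inside the count's margin of 1.1 kcal/mol. With the class known, -47.5 kcal/mol plus 3.7 kcal/mol comes to -43.8 kcal/mol, which leaves 0.2 kcal/mol to the computed -44.0 kcal/mol, inside the class's margin of 1.2 kcal/mol; the nearer estimate is the class's.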